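The first structure is a pair of small molecules: acetic acid, `CC(=O)O`, and an allene with a methyl group on one end, `C=C=CC`. With labels they read `C[C:2](=[O:4])[OH:8]` and `C=[C:3]=[CH:7]C`. In the acid, C2 is the carboxyl carbon, O4 the carbonyl oxygen and O8 the hydroxyl oxygen. In the allene, C3 is the central carbon, which holds two double bonds, and C7 is the end that carries the methyl group and one hydrogen. The opening step adds the acid over the double bond between these two allene carbons. What is split in the acid is the bond between the carboxyl carbon and its hydroxyl group: one allene carbon receives an acetyl group, its neighbour a hydroxyl group.

By the labels, in step 1 C2-C3 and O8-C7 form and C2-O8 breaks. C7-C3 drops to a single bond. The second double bond of the allene, the one to the terminal methylene group, is drawn unchanged on both sides. This step changes no bond to hydrogen: O8 has its hydrogen in the reactant and in the product.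

The atoms C2, C3, C7 and O8 form a ring of four atoms at the saddle point. How far has each bond in that ring changed there? A word on the measures: bond orders are Wiberg bond orders in the IAO basis and charges are IAO charges, at B3LYP-D3(BJ)/def2-SVP on the data set's geometries. The saddle point shows lengths of 1.68 Å for C2-C3 and 2.12 Å for O8-C7 and 1.62 Å for C2-O8 at the saddle point of step 1. For the two new bonds the calculation finds a bond order of 0.67 for C2-C3 and a bond order of 0.27 for O8-C7. The breaking bond of the acid comes with a bond order of 0.64 for C2-O8, and the allene bond inside the ring with a bond order of 1.26 for C7-C3.

The product of this step is one molecule, `C=C(C(C)=O)[C@@H](C)O`, with labels `C=[C:3]([C:2](C)=[O:4])[C@@H:7](C)[OH:8]`. It is a hydroxy enone with no ring in it. C3 has three carbon neighbours: the terminal methylene group, joined by a double bond, the ketone carbon C2, and C7. C2 holds its methyl group and the carbonyl oxygen O4, and in this product it is no longer bonded to O8. C7 holds a methyl group, a hydrogen and the hydroxyl oxygen O8. That makes four different groups on C7, and the drawing marks it as a stereocentre.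

An atom keeps its label through the whole chain. Among like atoms of a molecule, which one carries a label on is our convention, no finding.

Now the second step, which has the hydroxy enone alone as its reactant. Set its two sides next to each other: in the reactant C7 hangs on C3, in the product it hangs on the ketone oxygen O4. In step 2 C7-O4 forms and C7-C3 breaks. C2-C3 rises to a double bond, and C2-O4 drops to a single bond. Here too the drawings show no change in any bond to hydrogen, and the hydroxyl group stays on C7.

The reacting atoms C7, C3, C2 and O4 form a ring of four atoms at this saddle point as well. How much bonding does C7 have there to either partner? The optimised structure has lengths of 2.29 Å for C7-O4 and 2.71 Å for C7-C3 at the saddle point of step 2. These distances come with a bond order of 0.26 for C7-O4 and a bond order of 0.15 for C7-C3. The other two sides of the ring have a bond order of 1.49 for C2-C3 and a bond order of 1.35 for C2-O4.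

The product is `C=C=C(C)O[C@@H](C)O`, with labels `C=[C:3]=[C:2](C)[O:4][C@@H:7](C)[OH:8]`. It holds an allene unit: the terminal methylene carbon, C3 and C2 stand in a row, joined by two double bonds. C2 carries its methyl group and the oxygen O4, and O4 is an ether bridge to C7. C7 bears two oxygens, O4 and O8, beside its methyl group and its hydrogen, which makes it a hemiacetal carbon. The drawing keeps a stereo mark on it.

From the first structure to the last, by the labels: C2-C3, O8-C7 and C7-O4 are there at the end and were not at the start; C2-O8 and C7-C3 were there at the start and are not at the end.

What does each of the two steps cost, and where does this road stand at its close?

A barrier counts from the side before its step, each molecule optimised on its own, and stands, like every energy here, at B3LYP-D3/TZVP in the gas phase; all are electronic energies, without zero-point or thermal corrections. From the RGD1 data set come the energies, at B3LYP-D3/TZVP; from us the bond orders and charges, at B3LYP-D3(BJ)/def2-SVP on its geometries; the set tied each saddle point to its reaction by a trained classifier and reports no path followed from any of them at a DFT level. The numbers do not say that a molecule would take this road: the data set holds each step as an entry of its own, and the joining is ours: one entry's product is the next entry's reactant, and its energies in the two entries agree within 0.05 kcal/mol. Step by step, in kcal/mol from the starting molecules, a minus sign for below: barrier 49.2, saddle point 49.2, product -19.9; barrier 79.7, saddle point 59.8, product 7.0.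

For the hydroxy enone in the middle: the way on from the product of step 1, 79.7 kcal/mol to get over step 2's saddle point, is higher than the way back, 69.1 kcal/mol to get over step 1's. On the two steps side by side: judged by electronic energy, step 2 is the slowest step of this chain: its barrier, 79.7 kcal/mol, is the largest, and it is also the largest rise to any later saddle point. As for the top, the highest point of this chain is the saddle point of step 2, 59.8 kcal/mol above the starting molecules. The bookkeeping behind that height: the saddle point of step 2 lies 59.8 kcal/mol above the starting molecules: the product of step 1 lies 19.9 kcal/mol below the starting molecules, and step 2's barrier of 79.7 kcal/mol comes on top of that. And at the close, the end of this chain lies 7.0 kcal/mol above the starting molecules.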